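In `[H]/N=[CH:3]/[O:2][CH:1]=[C:7](C)C>>[H]/N=[CH:3]/[C:7](C)(C)[CH:1]=[O:2]`, the bond C7-C3 has to be made and the bond C3-O2 has to be broken. In this step a carbon-carbon bond forms, a carbon-oxygen bond breaks, a carbon-oxygen single bond becomes a double bond and a carbon-carbon double bond becomes a single bond; the steps of its class, steps that start from one molecule, taken from a public data set and computed anew, all share this pattern of bonds between the same elements. Of a structure only the changing bonds, and which of them have an atom in common, decide on membership; 10 non-hydrogen atoms is the largest member's size.

What is the starting molecule? It is an open chain. At one end, a nitrogen that bears a hydrogen is double-bonded to C3, and C3 also bears a hydrogen and a single bond to O2. O2 links C3 to C1. C1 bears a hydrogen and a double bond to C7, and C7 carries two methyl groups.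

Which atoms does the change touch? They are C1, O2, C3 and C7. In the reactant, C3 and C7 are joined through O2 and C1 alone. At the saddle point, the reacting atoms form a ring of four atoms.

What happens to the other two bonds among these atoms? C1-O2 rises to a double bond, and C7-C1 drops to a single bond.

What is the product? It is an open-chain aldehyde. C3 now bears C7 in place of O2. C7 has four carbon neighbours: its two methyl groups, C1 and C3. C1 is the aldehyde carbon, bearing its hydrogen and the double bond to O2.

The geometries come from B3LYP-D3(BJ)/def2-SVP; the barriers, electronic energies in the gas phase, count from the minimum at the reactant end of the path. This step's barrier reads 70.3 kcal/mol at M06-2X/def2-TZVP and 69.4 kcal/mol at ωB97M-V/def2-TZVP, a move by -0.9 kcal/mol. For that change the class's median is -3.0 kcal/mol over 82 steps computed alike; eight of ten lie between -3.8 kcal/mol and -1.1 kcal/mol; this step lies over the upper end of that span. For a next step computed alike expect the barrier at ωB97M-V/def2-TZVP within 1.9 kcal/mol of its barrier at M06-2X/def2-TZVP plus the class's median: it held in eight of ten or more of these steps. This step's own barriers, 70.3 kcal/mol at M06-2X/def2-TZVP and 69.4 kcal/mol at ωB97M-V/def2-TZVP, differ by 0.9 kcal/mol; once the median is added the distance is 2.1 kcal/mol (the sum: 67.3 kcal/mol): outside the allowance; here the barrier at M06-2X/def2-TZVP taken as it is lies nearer than the sum. The 82 steps counted include this step.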